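`C=C/[CH:6]=[N+:2](/C)[CH2-:9].N#CC[CH:5]=[CH2:7]`

The ring to draw is the one the reacting atoms make at the saddle point: five atoms, C6, N2, C9, C5 and C7, in an endo transition state. The step as drawn is `C=C/[CH:6]=[N+:2](/C)[CH2-:9].N#CC[CH:5]=[CH2:7]>>C=C[C@@H:6]1[N:2](C)[CH2:9][C@@H:5](CC#N)[CH2:7]1`. The step drawn here, read from left to right, is a 1,3-dipolar cycloaddition of an azomethine ylide to an alkene.

Take the ylide alone, `C=C/[CH:6]=[N+:2](/C)[CH2-:9]`. C6 has one hydrogen and carries a vinyl group, and it is double-bonded to N2. N2 carries a methyl group and the formal plus charge. C9 hangs off N2 as a methylene end, with two hydrogens and the formal minus charge. So the three-atom unit that reacts is C6, N2 and C9, with the vinyl group on one end carbon and only hydrogens on the other.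

Now the alkene, `N#CC[CH:5]=[CH2:7]`. C7 is its terminal methylene, with two hydrogens. C5 has one hydrogen and carries a cyanomethyl group. One methylene stands between C5 and the cyano group, so the cyano group lies outside the ring of reacting atoms.

Pairing the ends is the next job. C6-C7 forms, joining the vinyl-bearing end of the ylide to the terminal methylene of the alkene. C9-C5 forms, joining the end with only hydrogens to the alkene carbon that carries the cyanomethyl group. That makes two new carbon-carbon bonds in the same step. C6-N2 drops to a single bond, and C7-C5 drops to a single bond. The formal charges on N2 and C9 are gone in the drawn product, where N2 is a neutral amine nitrogen.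

The product is the pyrrolidine `C=C[C@@H:6]1[N:2](C)[CH2:9][C@@H:5](CC#N)[CH2:7]1`. Walking round its ring gives N2, C9, C5, C7, C6 and back to N2. N2 keeps its methyl group, C6 carries the vinyl group and C5 carries the cyanomethyl group. C7 is a methylene between the two substituted carbons, and C9 is a methylene between N2 and C5. C6 and C5 are stereocentres as drawn. The vinyl double bond and the cyano group stand in the product just as they stand in the two reactants.

Counted from the complex of the two partners, the energies are electronic, at B3LYP-D3(BJ)/def2-SVP in the gas phase; how far a bond has come is measured by the share made of its change in Wiberg bond order from end to end of the path. The step has a barrier of 5.2 kcal/mol and a reaction energy of -53.7 kcal/mol. The saddle point in numbers: C6-C7 2.46 Å (bond order 0.27) and C9-C5 2.33 Å (bond order 0.31). On the mean the two forming bonds have come 27% of their way at the saddle point; the 258 steps of its class computed alike show a median of 27%, eight of ten between 20% and 30%: this step lies inside that span. These steps split at their median reaction energy, -43.0 kcal/mol: the more downhill half has its saddle points at a median of 26%, the other half at 27%: within a point of each other: in this class the two halves do not part; this step is of the more downhill half. From class to class: of the 87 classes computed alike, the third whose median reaction energies are the most downhill (-107.9 kcal/mol to -31.5 kcal/mol) has its classes' saddle points at a median of 27%, the middle third 39%, the third at the uphill end (-9.5 kcal/mol to +39.7 kcal/mol) 51%; this step's class, at -43.0 kcal/mol, is of the first third; for related steps textbooks know this direction, the more downhill the earlier the saddle point, as the Hammond postulate. On a next step of this step's class allow for 7 points to either side of the class's median: eight of ten or more of its steps lie within that. For steps of this kind the more reliable ωB97M-V/def2-TZVP puts the reaction energy about 9 kcal/mol lower than B3LYP-D3(BJ)/def2-SVP does, which would make it about -63 kcal/mol for this step. At ωB97M-V/def2-TZVP the median reaction energy for this step's class would be about -52 kcal/mol in place of -43.0 kcal/mol.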